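Start with the bonds in `N#C[C:9](=[CH2:8])[CH-:3][N+:6]#[C:1]c1cc(F)cc(F)c1>>N#C[C:9]1=[CH:3][N:6]=[C:1](c2cc(F)cc(F)c2)[CH2:8]1`. C1-C8 is the one new bond, and it closes the ring. C3-C9 rises to a double bond, while C9-C8 drops to a single bond. C1-N6 is drawn triple on the left and double on the right. No bond breaks as drawn. Count the ring in the product and you find five members: one nitrogen and four carbons. The cyano group and the difluorophenyl ring ride along, untouched in the drawing. As drawn, from left to right, this step is a 1,5-electrocyclisation of a C-vinyl nitrile ylide.

So what are you asking? How high is the saddle point between these two structures? And when somebody hands you "the barrier", which quantity is that number? You will meet several values for this one saddle point, all correct, and each answers a different question.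

Before any number, fix the convention: here the level is ωB97M-V/def2-TZVP//B3LYP-D3(BJ)/def2-SVP in the gas phase, energies are told in electronic energy and a barrier is measured from the reactant at its lowest located minimum, save where something else is named. Begin from the electronic energy, and you have an 8.4 kcal/mol barrier at ωB97M-V/def2-TZVP//B3LYP-D3(BJ)/def2-SVP in the gas phase, in electronic energy, above the reactant at its lowest located minimum.

What happens once the vibrations enter? With zero-point energy counted, the step has an 8.3 kcal/mol barrier at ωB97M-V/def2-TZVP//B3LYP-D3(BJ)/def2-SVP in the gas phase, in electronic energy with zero-point energy, above the reactant at its lowest located minimum. The barrier, counted from the reactant at its lowest located minimum, moves by 0.1 kcal/mol when electronic energy with zero-point energy takes the place of electronic energy at B3LYP-D3(BJ)/def2-SVP in the gas phase: the two values count as about the same.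

Now the enthalpy. Here the saddle point carries a 7.7 kcal/mol barrier at ωB97M-V/def2-TZVP//B3LYP-D3(BJ)/def2-SVP in the gas phase, in enthalpy, above the reactant at its lowest located minimum. The barrier, counted from the reactant at its lowest located minimum, moves by 0.7 kcal/mol when enthalpy takes the place of electronic energy at B3LYP-D3(BJ)/def2-SVP in the gas phase: the two values count as about the same.

Then free energy, with every vibration harmonic: the calculation comes to a 9.6 kcal/mol barrier at ωB97M-V/def2-TZVP//B3LYP-D3(BJ)/def2-SVP in the gas phase, in free energy (harmonic, 1 atm), above the reactant at its lowest located minimum. The barrier, counted from the reactant at its lowest located minimum, rises by 1.2 kcal/mol when free energy (harmonic, 1 atm) takes the place of electronic energy at B3LYP-D3(BJ)/def2-SVP in the gas phase.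

Can the softest vibrations be treated another way? The treatment of low modes after Grimme gives each vibration an entropy between that of a harmonic oscillator and that of a free rotor, the closer to the rotor the softer the vibration, while zero-point energy and enthalpy stay harmonic. On that treatment you read a 9.1 kcal/mol barrier at ωB97M-V/def2-TZVP//B3LYP-D3(BJ)/def2-SVP in the gas phase, in free energy (low modes after Grimme, 1 atm), above the reactant at its lowest located minimum. The barrier, counted from the reactant at its lowest located minimum, moves by 0.7 kcal/mol when free energy (low modes after Grimme, 1 atm) takes the place of electronic energy at B3LYP-D3(BJ)/def2-SVP in the gas phase: the two values count as about the same.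

One setting remains, the standard state. How does it touch these values? With harmonic vibrations, you get a 9.6 kcal/mol barrier at ωB97M-V/def2-TZVP//B3LYP-D3(BJ)/def2-SVP in the gas phase, in free energy (harmonic, 1 M), above the reactant at its lowest located minimum. With the low modes after Grimme, you get a 9.1 kcal/mol barrier at ωB97M-V/def2-TZVP//B3LYP-D3(BJ)/def2-SVP in the gas phase, in free energy (low modes after Grimme, 1 M), above the reactant at its lowest located minimum.

And where does the step lead? The step has a -54.0 kcal/mol reaction energy at ωB97M-V/def2-TZVP//B3LYP-D3(BJ)/def2-SVP in the gas phase, in electronic energy, between the minima at the two ends of the path. It shows a -47.1 kcal/mol reaction energy at B3LYP-D3(BJ)/def2-SVP in the gas phase, in electronic energy, between the minima at the two ends of the path.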